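Picture what the forecaster had in front of it: the drawn reactant `C=[N:4][C@@H:3](N)[NH:1][CH3:9]`, the two drawn products `[H]/[N:1]=[CH:3]/N` and `C=[N:4][CH3:9]`, and the bonds that change. What did it lack? Every number of the calculation.

Read the structures with me. In the reactant C3 is bonded to both nitrogens, N1 and N4, and the methyl carbon C9 sits on N1. In the products C9 sits on N4. So C9-N4 forms, C9-N1 breaks and C3-N4 breaks, and one molecule becomes two. The four atoms N1, C3, N4 and C9 close a ring of four at the transition state.

How did the forecast run from there? The forecaster reasoned that a saturated carbon handed from one nitrogen to the other inside a four-membered ring could not bond well to both at once. It thought that nothing on the methyl group would help, so the barrier should be high. The forecaster argued that two stable fragments and balanced energetics would temper that height somewhat. On the lengths, the forecaster pictured C3-N4 as well extended, because its cleavage was thought to release the fragments. It expected C9-N1 to be stretched as well, with the methyl carbon placed roughly evenly between the two nitrogens. Breaking and forming should then be about equally advanced, and the forecaster concluded that the transition state would be central.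

Now to the calculation, and to whose numbers are whose.

The RGD1 data set reports no path followed from this saddle point at a DFT level; it assigned the saddle point to this reaction with a trained classifier. The saddle point and the energies are the set's: electronic energies at B3LYP-D3/TZVP in the gas phase, each side as the set optimised it, each molecule on its own. Ours, at B3LYP-D3(BJ)/def2-SVP on the set's geometries, are the bond orders (Wiberg, IAO basis) and the IAO charges.

What does the four-membered ring look like? The geometry shows C9-N4 at 2.00 Å and C9-N1 at 2.26 Å and C3-N4 at 1.49 Å at the transition state. On the two breaking bonds: C9-N1 at the transition state, 2.26 Å, is longer than C3-N4, 1.49 Å. The bond orders speak to the same pair: the bond order of C9-N1 at the transition state, 0.45, is smaller than that of C3-N4, 0.89. How far has each bond come? For the methyl carbon and its two nitrogens, C9-N4 stands at 45% of its change in bond order at the transition state, and C9-N1 stands at 56% of its change in bond order. For the bond that ties the two fragments, C3-N4 stands at 11% of its change in bond order. You can set it beside each of the others: C9-N1 is further along than C3-N4 at the transition state, and at the transition state, C3-N4 is less advanced than C9-N4. Across the set, the three forming and breaking bonds have made 37% of their change in bond order on average at the transition state. For the fourth side of the ring the calculation gives a C3-N1 bond order of 1.10.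

How high is the saddle point? The calculation gives an 81.7 kcal/mol barrier above the reactant. For the step as a whole it gives a 6.0 kcal/mol reaction energy. For the way back it gives a reverse barrier above the separate products that comes to 75.8 kcal/mol.

Now take the forecast item by item. On the height: the blind forecast of 55.0 kcal/mol for the barrier was 26.7 kcal/mol too low. On the bond between the methyl carbon and its old nitrogen: the blind forecast of 2.05 Å for C9-N1 at the transition state was 0.21 Å too short. On the bond between the fragments: the forecast of 1.95 Å for C3-N4 was 0.46 Å too long. On the position of the saddle point: the blind forecast that the transition state would be central does not hold: the transition state is early.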